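On the five-membered ring of the reactant, `COc1ccccc1[C:7]1=[CH:8][CH:6]=[CH:1][C@:4]1(C)[CH:9]=O`, C4 is the one saturated ring carbon: it carries a methyl group and a formyl group, whose carbon is C9, and it is bonded in the ring to C1 and C7. C1 carries one hydrogen and is doubly bonded to C6. C7, the other ring neighbour of C4, carries a benzene ring with a methoxy group ortho to the point of attachment, and it is doubly bonded to C8. C6 and C8 each bear one hydrogen and are joined to each other by a single bond, which closes the ring. C4 is a stereocentre as drawn, with four carbon neighbours. The product is `COc1ccccc1[C:7]1=[C:4](C)[C@@H:1]([CH:9]=O)[CH:6]=[CH:8]1`. Its ring holds the same five carbons in the same sequence, and C1 is now the saturated ring carbon, bearing a hydrogen and the formyl group, with C1 also the stereocentre as drawn. C4 keeps the methyl group and C7 keeps the methoxy-substituted benzene ring, and these two carbons are doubly bonded to each other.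

The step drawn here, read from left to right, is a [1,5]-sigmatropic shift of an acyl group around a cyclopentadiene ring.

The group that travels is the formyl group, and it passes from C4 to the adjacent ring carbon C1. C9 carries its oxygen and its hydrogen on both sides of the arrow, and only its attachment to the ring changes: C9-C1 forms and C9-C4 breaks. The methyl group stays on C4, so the carbon that gives up the formyl group is a substituted one, whereas the carbon that receives it bears a hydrogen, which it retains. No hydrogen changes place anywhere in the step. The ring bonds respond in the same step. C4-C7 rises to a double bond and C6-C8 rises to a double bond, while C1-C6 drops to a single bond and C8-C7 drops to a single bond. The ring therefore has two double bonds on each side of the arrow, each in a new position. The benzene ring and its methoxy group stand on C7, directly beside C4, and their bonds are unchanged throughout. C4 ends with three carbon neighbours, and C1 ends with three carbon neighbours and its hydrogen.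

Counted from the minimum at the reactant end of the path, the energies are electronic, at B3LYP-D3(BJ)/def2-SVP in the gas phase; how far a bond has come is measured by the share made of its change in Wiberg bond order from end to end of the path. 15.4 kcal/mol up to the saddle point, +2.7 kcal/mol from end to end of the path. The saddle point has C9-C1 at 1.84 Å (bond order 0.48) and C9-C4 at 1.86 Å (bond order 0.44). The 97 steps of its class, computed alike, have a median of 50% for how far the two forming and breaking bonds have come at the saddle point, and eight of ten lie between 48% and 52%; here it is 52% on the mean: this step lies at the upper edge of that span, within a point of its end. Cut in two at their median reaction energy, -1.7 kcal/mol, these steps stand so: the half with the lower reaction energies has its saddle points at a median of 49%, the other half at 50%: within a point of each other: in this class the two halves do not part; this step is of the half with the higher reaction energies. Three classes, computed alike and ordered by their median reaction energies, each with that median and, behind it, the median of how far the bonds have come at its saddle points: a loss of carbon dioxide from a dioxazolone to an isocyanate (the Lossen type), 206 steps: -46.1 kcal/mol, 45%; a retro-Diels-Alder loss of dinitrogen from a 3,6-dihydropyridazine to a diene, 327 steps: -31.5 kcal/mol, 39%; this step's class, 97 steps: -1.7 kcal/mol, 50%. Eight of ten or more of the steps of this step's class keep within 2 points of its median; allow for as much on a next step of the class.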